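Which features separate the exo path from the endo path when `C=CC=C` adds to `O=C/C=C/C(F)(F)F`, at the transition state and in the barrier?

Start with the labelled partners, `[CH2:3]=[CH:7][CH:2]=[CH2:4]` and `O=C/[CH:9]=[CH:6]/C(F)(F)F`. The four-carbon chain carries no substituent at all: C3 and C4 are its methylene ends, and C7 and C2 are its inner carbons. The second molecule has a double bond between C9 and C6. C9 bears the aldehyde group and C6 bears the trifluoromethyl group, so each alkene carbon holds one substituent and one hydrogen. As drawn, these two groups stand trans across that double bond. The aldehyde carbon hangs on C9 and is itself no reacting atom, and the carbonyl group stays as drawn in both products. The three fluorines likewise stay on their carbon, which is attached to C6.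

Two bonds form, C3-C9 and C4-C6. C7-C2 rises to a double bond, while C3-C7, C2-C4 and C9-C6 each drop to a single bond. The drawn product is a ring of six carbons. It keeps one ring double bond, and the carbons bearing the aldehyde group and the trifluoromethyl group are neighbours.

Both paths change the same bonds. They differ by name, exo in `[CH2:3]=[CH:7][CH:2]=[CH2:4].O=C/[CH:9]=[CH:6]/C(F)(F)F>>O=C[C@H:9]1[CH2:3][CH:7]=[CH:2][CH2:4][C@@H:6]1C(F)(F)F` and endo in `[CH2:3]=[CH:7][CH:2]=[CH2:4].O=C/[CH:9]=[CH:6]/C(F)(F)F>>O=C[C@@H:9]1[CH2:3][CH:7]=[CH:2][CH2:4][C@H:6]1C(F)(F)F`. The drawn products, `O=C[C@H]1CC=CC[C@@H]1C(F)(F)F` and `O=C[C@@H]1CC=CC[C@H]1C(F)(F)F`, are mirror images, and each path gives both. At each transition state the reacting atoms form a ring of six atoms, and the aldehyde carbonyl group is s-cis to the reacting C9-C6 double bond.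

The forecaster reasoned that the endo path would place the aldehyde group endo and the trifluoromethyl group exo. It thought that the carbon and oxygen of the aldehyde group would overlap with the developing pi system of the diene in that arrangement. It argued that the trifluoromethyl group would offer no such stabilisation. The forecaster pictured the trifluoromethyl group beneath the diene on the exo path and expected its fluorines to press on the hydrogens of C7 and C2. The aldehyde group would lose its overlap there as well. The forecaster expected that the endo path would have the lower barrier.

What follows is electronic energy at ωB97M-V/def2-TZVP on geometries from B3LYP-D3(BJ)/def2-SVP in the gas phase wherever nothing else is named, with each barrier counted from the separated molecules. For the two barriers, the blind forecast that the endo path would have the lower barrier does not hold: the barrier in electronic energy above the separated molecules at ωB97M-V/def2-TZVP//B3LYP-D3(BJ)/def2-SVP in the gas phase on the endo path, 13.4 kcal/mol, and that on the exo path, 14.1 kcal/mol, are about the same. Stated as a gap, the barrier in electronic energy above the separated molecules at ωB97M-V/def2-TZVP//B3LYP-D3(BJ)/def2-SVP in the gas phase of the exo path and that of the endo path lie 0.7 kcal/mol apart, which counts as about the same. The endo path and the exo path lie too close to name a winner.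

With the energies set out, the structures of the two saddle points come next, and each forming bond can be followed by its length. Bond orders are Wiberg bond orders in the IAO basis, at B3LYP-D3(BJ)/def2-SVP.

The exo path comes to C3-C9 at 2.52 Å and C4-C6 at 2.11 Å at the exo transition state. At the exo transition state, C4-C6 is further along than C3-C9.

The endo path shows C3-C9 at 2.49 Å and C4-C6 at 2.14 Å at the endo transition state. At the endo transition state, C4-C6 is further along than C3-C9.

The transition state is early in both paths. The two paths are about the same in the share of its change in bond order that C3-C9 has made and the share of its change in bond order that C4-C6 has made, all at the transition state.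

For the two products, the reaction energy in electronic energy between the separate, relaxed molecules of the two sides at ωB97M-V/def2-TZVP//B3LYP-D3(BJ)/def2-SVP in the gas phase on the endo path, -49.8 kcal/mol, and that on the exo path, -49.8 kcal/mol, are about the same. On the same structures, the barrier in electronic energy above the separated molecules at B3LYP-D3(BJ)/def2-SVP in the gas phase on the endo path, 6.0 kcal/mol, and that on the exo path, 6.5 kcal/mol, are about the same.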